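Bonds to make and break in `C/[N:5]=[N+:8](\C)[N-:1]C1CCC1.Cl[C:6]#[CH:3]>>C[N:5]1[N:8](C)[N:1](C2CCC2)[C:6](Cl)=[CH:3]1`: N5-C3 and N1-C6 have to be made, and no bond has to be broken outright. As drawn, from left to right, this step is a 1,3-dipolar cycloaddition of an azimine to an alkyne.

Now the partners, atom by atom. The azimine `C/[N:5]=[N+:8](\C)[N-:1]C1CCC1` is an open chain of three nitrogens, N5, N8 and N1, with N8 in the middle. As drawn, N5 is doubly bonded to N8 and carries a methyl group. N8 carries the positive charge and a second methyl group. N1 carries the negative charge and a cyclobutyl group, attached through one carbon of its four-membered ring. The alkyne `[CH:3]#[C:6]Cl` is chloroethyne: C6 bears the chlorine, C3 bears the hydrogen, and a triple bond joins the two carbons.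

Which end goes to which? Reading the labels, N5, the end with the methyl group, is joined to C3, the carbon with the hydrogen. N1, the end with the cyclobutyl group, is joined to C6, the carbon with the chlorine. So the chlorine ends up on the ring carbon next to the nitrogen that bears the cyclobutyl group.

In the product `C[N:5]1[CH:3]=[C:6](Cl)[N:1](C2CCC2)[N:8]1C` the ring runs N5, N8, N1, C6, C3 and closes back on N5. All three nitrogens are neutral as drawn, each with three single bonds. N5-N8 drops to a single bond. C3-C6 is drawn as a double bond in the product, against the triple bond of the alkyne. The substituents all stay where they were: going round the ring there is a methyl group on N5, a methyl group on N8, the cyclobutyl group on N1, the chlorine on C6 and the hydrogen on C3. At the saddle point the reacting atoms N5, N8, N1, C6 and C3 form a ring of five atoms.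

At B3LYP-D3(BJ)/def2-SVP in the gas phase: electronic energies, counted from the complex of the two partners; a bond's progress is the share made of its change in Wiberg bond order between the path's two ends. 17.9 kcal/mol is the barrier, -47.8 kcal/mol the reaction energy. The saddle point has N5-C3 at 2.13 Å (bond order 0.35) and N1-C6 at 2.24 Å (bond order 0.29). There the two forming bonds have come 30% of their way on the mean; in its class, 158 steps computed alike, the median is 30% and eight of ten lie between 28% and 32%: this step lies inside that span. Halved at the median of their reaction energies, -51.5 kcal/mol, these steps show a median of 29% at the saddle points of the more downhill half and of 30% in the other half: within a point of each other: in this class the two halves do not part; this step is of the less downhill half. The 87 classes computed alike, cut in three by their median reaction energies: in the most downhill third (-107.9 kcal/mol to -31.5 kcal/mol) the classes' saddle points lie at a median of 27%, in the middle third at 39%, in the third at the uphill end (-9.5 kcal/mol to +39.7 kcal/mol) at 51%; this step's class, at -51.5 kcal/mol, is of the first third; for related steps textbooks know this direction, the more downhill the earlier the saddle point, as the Hammond postulate. Within 2 points of the median of this step's class: there lie eight of ten or more of its steps, and so much a next step of the class has to allow for.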